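`O=[C:4]1[CH2:2][C:9](c2ccccc2Cl)=[C:6](C(F)(F)F)[CH2:8][O:5]1>>O=[C:4]=[O:5].FC(F)(F)[C:6]([C:9](c1ccccc1Cl)=[CH2:2])=[CH2:8]`

`N#CC[C:9]1=[C:6](C(F)(F)F)[CH2:8][O:5][C:4](=O)[CH2:2]1>>N#CC[C:9]([C:6](C(F)(F)F)=[CH2:8])=[CH2:2].O=[C:4]=[O:5]`

The two reactions shown share their class: either one, taken from left to right as drawn, is a retro-hetero-Diels-Alder loss of carbon dioxide from a 3,6-dihydro-2-pyranone to a diene.

The 2-chlorophenyl member and the cyanomethyl member share a six-membered ring on the left-hand side, with one oxygen and a carbonyl group in it, and both have carbon dioxide and an open-chain diene on the right-hand side. Going round the ring, the atoms are C4, C2, C9, C6, C8 and O5, and O5 closes back onto C4. The carbonyl group is on C4, the ring double bond lies between C9 and C6, and a trifluoromethyl group stands on C6. On the right-hand side, carbon dioxide contains C4 and O5 along with the carbonyl oxygen, and the diene chain runs C2, C9, C6, C8, with methylene ends at C2 and C8.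

In both members, C2-C4 breaks and C8-O5 breaks, which opens the ring. C2-C9 rises to a double bond, C6-C8 rises to a double bond, and O5-C4 rises to a double bond. C9-C6 drops to a single bond.

The one changed group stands on C9. In the 2-chlorophenyl member, it is a benzene ring joined to C9 through one ring carbon, with chlorine on the neighbouring ring carbon. In the cyanomethyl member, it is a methylene carbon joined to C9 and carrying a cyano group. On both sides of each reaction the group is bonded directly to C9, an atom whose bonds change, and C9 is next to C2 and C6.

Neither the kind of energy nor the medium changes: each number is an electronic reaction energy in the gas phase; at neither level is a structure relaxed again: reactants and products stand as optimised at B3LYP-D3(BJ)/def2-SVP; for both members the reaction energy is taken between the separate, relaxed molecules of the two sides, right-hand side less left-hand side; two reaction energies within 1.0 kcal/mol of each other are too close to call; otherwise the more negative one is named as the lower.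

At B3LYP-D3(BJ)/def2-SVP the 2-chlorophenyl member shows a reaction energy of 3.5 kcal/mol, the cyanomethyl member one of 2.0 kcal/mol: the cyanomethyl member is lower in reaction energy by 1.5 kcal/mol.

Taken at B3LYP-D3(BJ)/def2-TZVP, the reaction energy is -3.5 kcal/mol in the 2-chlorophenyl member's case and -5.0 kcal/mol in the cyanomethyl member's, so that the cyanomethyl member lies 1.5 kcal/mol lower.

The difference, the cyanomethyl member's reaction energy less the 2-chlorophenyl member's, is itself a reaction energy: that of a formal exchange, the cyanomethyl member's reaction run forwards and the 2-chlorophenyl member's run backwards.

The step from B3LYP-D3(BJ)/def2-SVP to B3LYP-D3(BJ)/def2-TZVP changes the reaction energy of the 2-chlorophenyl member by -7.0 kcal/mol and that of the cyanomethyl member by -7.0 kcal/mol; the difference is -1.5 kcal/mol both times: unchanged to the tenth.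

For this class the count runs over 387 pairs, which draw on 306 reactions: this change of level shifts a reaction energy by 6.6 kcal/mol and the difference within a pair by 0.3 kcal/mol, median sizes; in eight pairs out of ten the difference changes by at most 0.8 kcal/mol; for the 285 pairs that can be ranked at B3LYP-D3(BJ)/def2-SVP, the ranking at B3LYP-D3(BJ)/def2-TZVP is the same in 259, reversed in none and too close to call in 26; that count includes this pair.

If a further pair from the class is to be judged, take the difference as it stands at B3LYP-D3(BJ)/def2-SVP and use that value at B3LYP-D3(BJ)/def2-TZVP: eight pairs out of ten stay within 0.8 kcal/mol; the lower member stays the lower in 259 of 285 pairs that can be ranked; one reaction energy alone shifts by 6.6 kcal/mol in the median, at least double the 0.3 kcal/mol of a difference; whether either level is right in itself, these counts do not say.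

In this pair the difference is the same to the tenth at both settings, within the rule's 0.8 kcal/mol; the cyanomethyl member stays the lower member, at B3LYP-D3(BJ)/def2-SVP and at B3LYP-D3(BJ)/def2-TZVP.

How often such an estimate holds was counted on some computed cases of the class; for further cases it may hold less often.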